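Bonds to make and break in `C[Si](C)(C)C[C:2]1=[CH:3][C:5](=O)[C@H:4]1C#N>>C[Si](C)(C)C/[C:2]([CH:3]=[C:5]=O)=[CH:4]\C#N`: C5-C4 breaks, and no bond forms between atoms that were apart in the reactant.

As drawn, from left to right, this step is an electrocyclic ring opening of a cyclobutenone to a vinylketene.

The reactant has a four-membered carbon ring made of C2, C3, C5 and C4, with a double bond between C2 and C3 and a carbonyl oxygen on C5. C4 is a stereocentre and carries a hydrogen and the cyano group. C2 carries a trimethylsilylmethyl group, joined through its methylene carbon, and C3 carries a hydrogen.

Breaking C5-C4 opens the ring into a chain. C2-C4 rises to a double bond, and C3-C2 drops to a single bond. C5-C3 rises to a double bond, and C5 now bears two double bonds, one to C3 and one to oxygen: this is the ketene end of the chain. C4 is now an alkene carbon bearing a hydrogen and the cyano group, and the cyano group is drawn cis to the trimethylsilylmethyl group across C2-C4.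

Gas phase, electronic energies, barriers from the minimum at the reactant end of the path; the geometries come from B3LYP-D3(BJ)/def2-SVP. This step's barrier reads 17.7 kcal/mol at B3LYP/def2-SVP and 16.8 kcal/mol at B3LYP-D3(BJ)/def2-SVP, a move by -0.9 kcal/mol. Its class, 96 steps computed alike, has a median of -0.6 kcal/mol for that change, with eight of ten from -1.0 kcal/mol to -0.3 kcal/mol: this step lies inside that span. What to allow for on a next step of this class computed alike: 0.4 kcal/mol around the barrier at B3LYP/def2-SVP with the class's median added, as in eight of ten or more of these steps. Taken as it is, this step's barrier at B3LYP/def2-SVP misses the one at B3LYP-D3(BJ)/def2-SVP by 0.9 kcal/mol; once the median is added the distance is 0.3 kcal/mol (the sum: 17.1 kcal/mol): within the allowance. This step belongs to the 96 steps counted.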